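`CC(=O)[C:4](C)=[N+:6]=[N-:3].Cl[C:8]#[CH:9]`

Notes to self on the diazo plus chloroalkyne step. On seeing the structures, the forecaster thought of a three-atom unit adding across a triple bond to close a five-membered ring. What the drawings show: C4 carries a methyl group and an acetyl group and sits at one end of the diazo unit, N6 is the middle atom, N3 is the terminal nitrogen. On the alkyne, C8 carries the chlorine and C9 carries the hydrogen. Two bonds form, C4-C8 and N3-C9. For naming: partner A is `CC(=O)[C:4](C)=[N+:6]=[N-:3]`, which bears N3, C4 and N6, and partner B is `[CH:9]#[C:8]Cl`, which bears C8 and C9. The whole thing, with labels, is `CC(=O)[C:4](C)=[N+:6]=[N-:3].Cl[C:8]#[CH:9]>>CC(=O)[C@:4]1(C)[N:6]=[N:3][CH:9]=[C:8]1Cl`.

The forecaster's route to the barrier went through the substituents. The forecaster reasoned that the acetyl group should pull electron density away from the carbon end of the diazo unit and dampen its nucleophilic character. It reasoned that the chlorine would make the triple bond somewhat poorer in electrons, and it thought that this would help but give no strong activation. The forecaster concluded that the barrier should sit toward the upper range for additions of this type.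

On the geometry, the forecaster argued that the carbon end, with its two substituents and its reduced donor character, would be slow to bond. The terminal nitrogen was expected to have an easier approach to the hydrogen-bearing carbon of the alkyne. The forecaster expected the carbon-carbon contact to be the longer of the two forming bonds and the nitrogen-carbon contact the tighter one. The forecaster judged that both distances would still be well away from their final values while the ring should already be taking shape, so it guessed a transition state in the middle of the path.

Now the calculation, geometry before energy. The reacting atoms form a ring of five atoms at the saddle point, with the acetyl carbonyl group in the s-trans arrangement relative to the C4-N6 bond, and the path has a single stage. The optimised saddle point has C4-C8 measuring 2.28 Å at the transition state. For this carbon-carbon contact, the forecast of 2.40 Å for C4-C8 is 0.12 Å longer than the calculated value and counts as a hit. For reference, the finished ring has C4-C8 measuring 1.50 Å at the product end of the path. The other new bond comes out as N3-C9 measuring 2.25 Å at the transition state. The forecast of 2.25 Å for N3-C9 is exactly the calculated value and counts as a hit. In the product the same bond shows up as N3-C9 measuring 1.42 Å at the product end of the path.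

The vibration along the reaction coordinate is a single imaginary frequency of 476i cm-1. Within it, of the stretching of the two forming bonds in the imaginary mode, C4-C8 makes up 61%.

Next question: how high is the climb? Convention for the energies in these notes: barriers are counted from the separated molecules; unless something else is named they are given in electronic energy, in the gas phase, at M06-2X/def2-TZVP//B3LYP-D3(BJ)/def2-SVP. The computed result is a barrier of 18.5 kcal/mol in electronic energy above the separated molecules at M06-2X/def2-TZVP//B3LYP-D3(BJ)/def2-SVP in the gas phase. Set against that number, the blind forecast of 19.0 kcal/mol for the barrier in electronic energy above the separated molecules at M06-2X/def2-TZVP//B3LYP-D3(BJ)/def2-SVP in the gas phase lies 0.5 kcal/mol over the calculated value and counts as a hit. The other side of the profile is a reaction energy in electronic energy between the separate, relaxed molecules of the two sides at M06-2X/def2-TZVP//B3LYP-D3(BJ)/def2-SVP in the gas phase that comes to -48.7 kcal/mol.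

Last question: how far have the bonds come at the saddle point? A word on definitions: the bond orders are of Wiberg's kind, in the IAO basis and the charges are IAO charges, at B3LYP-D3(BJ)/def2-SVP. For the two forming bonds, the bond order of C4-C8 at the transition state, 0.27, and that of N3-C9, 0.28, are about the same. The bonds inside the two partners stand at a bond order of 1.25 for C4-N6 at the transition state, a bond order of 2.29 for N6-N3 and a bond order of 2.50 for C8-C9. Charge flow between the fragments is worth noting too: partner A has given up 0.12 e of charge at the transition state. In terms of progress, on average the two forming bonds stand at 26% of their change in bond order at the transition state, and the calculation also reports a synchronicity of 0.95 at the transition state. As for where the saddle point lies on the path, the blind forecast that the transition state would be central does not hold: the transition state is early.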